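`C[C:6]#[CH:3].C1CCC([S:2][OH:1])C1`

Student: What does it change in this reaction if the cyclopentyl group on S2 is swapped for a 3-methoxyphenyl group?

Tutor: That swap is the single change between the two structures, and everything else stays as drawn. The cyclopentyl member starts from `OSC1CCCC1`, the 3-methoxyphenyl member from `COc1cccc(SO)c1`, and both meet `C#CC`. Here is the reaction of the 3-methoxyphenyl member with its atoms labelled: `C[C:6]#[CH:3].COc1cccc([S:2][OH:1])c1>>COc1cccc([S@:2]([C:6](C)=[CH2:3])=[O:1])c1`. Read it from left to right. H1 sits on O1 and ends on C3, the end carbon of the triple bond, while C6, the carbon that bears the methyl group, becomes bonded to S2. Three bonds are involved: O1-H1 breaks, C3-H1 forms and C6-S2 forms. The varied group stands directly on S2, an atom that gains a bond in this step. Two questions are open. What happens to the barrier? And what do the three reacting bonds look like at each transition state?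

Take the barrier. The level is ωB97M-V/def2-TZVP//B3LYP-D3(BJ)/def2-SVP in the gas phase, the energies are given in electronic energy and a barrier is counted from the separated molecules, unless something else is named. Going across the pair, from the cyclopentyl member to the 3-methoxyphenyl member the barrier in electronic energy above the separated molecules at ωB97M-V/def2-TZVP//B3LYP-D3(BJ)/def2-SVP in the gas phase goes down by 1.1 kcal/mol, from 13.7 kcal/mol to 12.6 kcal/mol.

Now to the transition states. The group stands on S2. The next bond to ask about is C6-S2, the one that S2 gains. How long is it in each member? C6-S2 at the transition state of the 3-methoxyphenyl member, 2.45 Å, is longer than that bond at the transition state of the cyclopentyl member, 2.39 Å. The hydrogen travels from O1 to C3. What about the bond it forms there? C3-H1 at the transition state of the 3-methoxyphenyl member, 1.40 Å, is shorter than that bond at the transition state of the cyclopentyl member, 1.44 Å. And the bond it leaves? The optimised structures have O1-H1 measuring 1.17 Å at the transition state of the cyclopentyl member and O1-H1 measuring 1.20 Å at the transition state of the 3-methoxyphenyl member.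

Lengths alone leave open how far each bond has come. Bond orders are Wiberg bond orders in the IAO basis, at B3LYP-D3(BJ)/def2-SVP. At the transition state of the cyclopentyl member, O1-H1 and C3-H1 are about equally far along. At the transition state of the 3-methoxyphenyl member, O1-H1 and C3-H1 are about equally far along, and at the transition state of the 3-methoxyphenyl member, O1-H1 and C6-S2 are about equally far along. Across the pair, the two members are about the same in the mean share of their change in bond order that the three forming and breaking bonds have made and the synchronicity, all at the transition state. As for the place on the path, the transition state is central in both members.

Where does each reaction end? The cyclopentyl member comes to a reaction energy of -30.9 kcal/mol in electronic energy between the separate, relaxed molecules of the two sides at ωB97M-V/def2-TZVP//B3LYP-D3(BJ)/def2-SVP in the gas phase for the cyclopentyl member. The 3-methoxyphenyl member comes to a reaction energy of -29.9 kcal/mol in electronic energy between the separate, relaxed molecules of the two sides at ωB97M-V/def2-TZVP//B3LYP-D3(BJ)/def2-SVP in the gas phase for the 3-methoxyphenyl member.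

Then the barriers again: the barrier in electronic energy above the separated molecules at B3LYP-D3(BJ)/def2-SVP in the gas phase for the 3-methoxyphenyl member, 6.4 kcal/mol, is lower than that for the cyclopentyl member, 7.5 kcal/mol.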